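Look at the bonds you have to make and break in `COC(OC)[C:5]#[N+:2][N-:1][CH:9]=[CH2:4]>>COC(OC)[C:5]1=[N:2][N:1]=[CH:9][CH2:4]1`: C5-C4 forms, and you break no bond between labelled atoms.

The step drawn here, read from left to right, is a 1,5-electrocyclisation of an N-vinyl nitrile imine.

What are you looking at on the left? An open chain: C5 is joined by a triple bond to N2, N2 is joined to N1, and N1 carries the vinyl group, with C9 attached to N1 and C4 at the end of the chain. The drawing puts a formal positive charge on N2 and a formal negative charge on N1. And on the right? A ring of five atoms with no formal charge, made up of C5, N2, N1, C9 and C4, in which the two nitrogens are neighbours. What else do you have to redraw? C5-N2, a triple bond on the left, is a double bond on the right. N1-C9 rises to a double bond. C9-C4 drops to a single bond. What sits at the reacting atoms? C5 bears a dimethoxymethyl group, a carbon with one hydrogen and two methoxy groups. C9 bears one hydrogen, and C4 is a methylene carbon with two hydrogens.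

One set of geometries, optimised at B3LYP-D3(BJ)/def2-SVP, serves both levels; the comparison is of electronic energies in the gas phase; reaction energies are differences between the reactant and the product, each at its lowest located minimum. From B3LYP-D3(BJ)/def2-SVP to ωB97M-V/def2-TZVP this step's reaction energy goes from -39.9 kcal/mol to -51.5 kcal/mol: a shift of -11.6 kcal/mol. Within the class, over 133 counted steps, the median shift is -11.2 kcal/mol and eight of ten fall between -12.4 kcal/mol and -10.3 kcal/mol; among those counted, this step lies inside that span. For a further step of this class, the class's rule gives that step's reaction energy at ωB97M-V/def2-TZVP as the one at B3LYP-D3(BJ)/def2-SVP less 11.2 kcal/mol, give or take 1.2 kcal/mol, as far as that span reaches from the median; it is the shift's spread that the margin measures: how near either level comes to the true value is another matter. This step by the rule: -39.9 kcal/mol less 11.2 kcal/mol comes to -51.1 kcal/mol, where ωB97M-V/def2-TZVP gives -51.5 kcal/mol, a gap of 0.4 kcal/mol, inside the margin.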